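The ring of reacting atoms at the saddle point of `C[CH:5]=[CH2:4].O[CH2:7][CH2:3][OH:1]>>[O:1]=[CH2:3].C[CH:5]([CH3:4])[CH2:7]O` has six members: H1, O1, C3, C7, C5 and C4. Sorted by what happens to the bonds, this step stands with steps that start from two molecules, from a public data set, recomputed at one level, in which likewise a carbon-carbon bond forms, a carbon-hydrogen bond forms, a carbon-carbon bond breaks, a hydrogen-oxygen bond breaks, a carbon-oxygen single bond becomes a double bond and a carbon-carbon double bond becomes a single bond. The class takes in which changing bonds share an atom and leaves out all else in a structure; in size the members go up to 10 non-hydrogen atoms. One molecule, `[CH2:4]=[CH:5]C`, is propene: the double bond C5-C4 joins C5, which carries a methyl group and one hydrogen, to C4, a methylene end with two hydrogens. The other, `O[CH2:7][CH2:3][OH:1]`, is ethylene glycol, a chain of two methylene carbons, C3 and C7, joined by the bond C3-C7. C3 carries O1, the oxygen of a hydroxyl group whose hydrogen is H1; C7 carries the second hydroxyl group. In ethylene glycol, O1-H1 breaks and C3-C7 breaks. C3-O1 rises to a double bond, and C3 and O1 make up formaldehyde, `[CH2:3]=[O:1]`. At propene, H1-C4 forms, C7-C5 forms, and C5-C4 drops to a single bond. The new molecule, `C[CH:5]([CH3:4])[CH2:7]O`, is isobutanol: C4 is now a methyl group bearing the former H1, and C5 bears two methyl groups, one hydrogen and C7, the methylene carbon with the hydroxyl group. One level throughout, B3LYP-D3(BJ)/def2-SVP, gas phase, geometries and harmonic frequencies included; in this class two molecules meet at the saddle point; each barrier is taken from the separated molecules. A barrier with zero-point energy is the electronic barrier plus the change in the energy that vibrations retain at absolute zero. For this step the calculation gives 78.8 kcal/mol in electronic energy and 75.9 kcal/mol with zero-point energy: its correction is -2.9 kcal/mol. -2.2 kcal/mol is the median correction over 67 of the class's steps, and -3.3 kcal/mol to -1.3 kcal/mol holds four in five of them; the step told here lies inside that range. The rule to carry over: electronic barrier less 2.2 kcal/mol gives the barrier with zero-point energy, within 1.1 kcal/mol for at least four in five counted steps. Here: 76.6 kcal/mol with the median correction, 75.9 kcal/mol by the calculation: 0.7 kcal/mol apart, inside the margin. On the same geometries the more reliable ωB97M-V/def2-TZVP gives this step an electronic barrier of 91.8 kcal/mol.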